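What is the barrier of the step `COC(=O)[C@@:8]12C[C@H](C(=O)C(F)(F)F)[C@@H:6]([CH:9]=[CH:5]1)[O:1][C:4]2=O>>COC(=O)[C:8]1=[CH:5][CH:9]=[CH:6][C@@H](C(=O)C(F)(F)F)C1.O=[C:4]=[O:1]`, and which numbers can carry that name? Two bonds break, C8-C4 and C6-O1. C4 leaves with O1 and its own carbonyl oxygen as `O=[C:4]=[O:1]`. The ring left in `COC(=O)[C:8]1=[CH:5][CH:9]=[CH:6][C@@H](C(=O)C(F)(F)F)C1` has six atoms. In the same step, C8-C5 rises to a double bond, C9-C6 rises to a double bond, C5-C9 drops to a single bond, and O1-C4 rises to a double bond.

As drawn, from left to right, this step is a retro-Diels-Alder loss of carbon dioxide from the bicyclic adduct of a 2-pyrone and an alkene.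

How high is the saddle point on the way from `COC(=O)[C@@]12C=C[C@@H](OC1=O)[C@@H](C(=O)C(F)(F)F)C2` to these products, and how far does that height move with the kind of energy, with the level of theory and with the medium? Barriers are counted from the reactant at its lowest located minimum; unless something else is named they are given in electronic energy, in the gas phase, at ωB97M-V/def2-TZVP//B3LYP-D3(BJ)/def2-SVP. The saddle point has a barrier of 36.6 kcal/mol in electronic energy above the reactant at its lowest located minimum at ωB97M-V/def2-TZVP//B3LYP-D3(BJ)/def2-SVP in the gas phase.

The kind of energy comes next, starting from that bare electronic energy. With zero-point energy the calculation arrives at a barrier of 34.1 kcal/mol in electronic energy with zero-point energy above the reactant at its lowest located minimum at ωB97M-V/def2-TZVP//B3LYP-D3(BJ)/def2-SVP in the gas phase. Enthalpy brings a barrier of 34.4 kcal/mol in enthalpy above the reactant at its lowest located minimum at ωB97M-V/def2-TZVP//B3LYP-D3(BJ)/def2-SVP in the gas phase. The harmonic free energy stands at a barrier of 34.5 kcal/mol in free energy (harmonic, 1 atm) above the reactant at its lowest located minimum at ωB97M-V/def2-TZVP//B3LYP-D3(BJ)/def2-SVP in the gas phase. Treating the low modes after Grimme brings a barrier of 34.1 kcal/mol in free energy (low modes after Grimme, 1 atm) above the reactant at its lowest located minimum at ωB97M-V/def2-TZVP//B3LYP-D3(BJ)/def2-SVP in the gas phase. The standard state of a free energy names the concentration or pressure at which each species is taken to be present, and for a dissolved species that is a fixed concentration in place of a fixed pressure. On a concentration footing, the row continues with a barrier of 34.5 kcal/mol in free energy (harmonic, 1 M) above the reactant at its lowest located minimum at ωB97M-V/def2-TZVP//B3LYP-D3(BJ)/def2-SVP in the gas phase. The last entry of this row is a barrier of 34.1 kcal/mol in free energy (low modes after Grimme, 1 M) above the reactant at its lowest located minimum at ωB97M-V/def2-TZVP//B3LYP-D3(BJ)/def2-SVP in the gas phase.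

Now the level of theory. With the saddle point and the minima on both sides kept as optimised at B3LYP-D3(BJ)/def2-SVP, the barrier in electronic energy above the reactant at its lowest located minimum in the gas phase comes to 29.4 kcal/mol at B3LYP-D3(BJ)/def2-SVP, 36.4 kcal/mol at M06-2X/6-311+G(d,p), 38.1 kcal/mol at M06-2X/6-31G(d), 33.7 kcal/mol at PBE0-D3(BJ)/def2-TZVP and 36.6 kcal/mol at ωB97M-V/def2-TZVP. Each level also has its shift against the level of the geometry. Taking them one at a time, in electronic energy in the gas phase, the change from B3LYP-D3(BJ)/def2-SVP to M06-2X/6-311+G(d,p)//B3LYP-D3(BJ)/def2-SVP raises the barrier, counted from the reactant at its lowest located minimum, by 7.0 kcal/mol. Next, in electronic energy in the gas phase, the change from B3LYP-D3(BJ)/def2-SVP to M06-2X/6-31G(d)//B3LYP-D3(BJ)/def2-SVP raises the barrier, counted from the reactant at its lowest located minimum, by 8.7 kcal/mol. Likewise, in electronic energy in the gas phase, the change from B3LYP-D3(BJ)/def2-SVP to PBE0-D3(BJ)/def2-TZVP//B3LYP-D3(BJ)/def2-SVP raises the barrier, counted from the reactant at its lowest located minimum, by 4.3 kcal/mol.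

Two solvents remain, each treated with two continuum models. For the first pair, going from the gas phase to a conductor-like polarizable continuum model of acetonitrile at B3LYP-D3(BJ)/def2-SVP, in electronic energy, lowers the barrier, counted from the reactant at its lowest located minimum, by 1.6 kcal/mol. Within the same pair, going from the gas phase to the SMD (solvation model based on density) continuum model of acetonitrile at B3LYP-D3(BJ)/def2-SVP, in electronic energy, lowers the barrier, counted from the reactant at its lowest located minimum, by 1.3 kcal/mol. For the second pair, going from the gas phase to a conductor-like polarizable continuum model of toluene at B3LYP-D3(BJ)/def2-SVP, in electronic energy, moves the barrier, counted from the reactant at its lowest located minimum, by 0.7 kcal/mol, which counts as about the same. Within that pair, going from the gas phase to the SMD (solvation model based on density) continuum model of toluene at B3LYP-D3(BJ)/def2-SVP, in electronic energy, moves the barrier, counted from the reactant at its lowest located minimum, by 0.5 kcal/mol, which counts as about the same.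

The step has a -12.4 kcal/mol reaction energy in electronic energy between the minima at the two ends of the path at ωB97M-V/def2-TZVP//B3LYP-D3(BJ)/def2-SVP in the gas phase. The step shows a -16.7 kcal/mol reaction energy in electronic energy between the minima at the two ends of the path at B3LYP-D3(BJ)/def2-SVP in the gas phase.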